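In the azide `N#CC[N:4]=[N+:3]=[N-:6]`, N4 carries a cyanomethyl group: a methylene carbon joined to N4 on one side and to a cyano group on the other. N4 is the end of the azide chain that bears this group. N3 stands in the middle of the chain with a formal positive charge, and N6 is the free end, with a formal negative charge and no substituent. The partner is the alkyne `CC[C:1]#[C:2]C`, a chain of five carbons with its triple bond between C1 and C2. An ethyl group sits on C1 and a methyl group on C2, so the two alkyne carbons carry different groups. The two molecules join at both ends of the azide chain. A new bond N4-C2 forms between the substituted nitrogen and the methyl-bearing carbon, and a new bond N6-C1 forms between the free nitrogen end and the ethyl-bearing carbon. In the same step, N4-N3 and N3-N6, drawn as double bonds in the azide, and C2-C1, drawn as a triple bond in the alkyne, become bonds of a ring. The product `CC[c:1]1[n:6][n:3][n:4](CC#N)[c:2]1C` contains a five-membered ring of two carbons and three nitrogens, a triazole with no formal charges as drawn. Going round this ring, the atoms run C1, N6, N3, N4, C2. The cyanomethyl group stays on N4, the methyl group on C2 and the ethyl group on C1, so the cyanomethyl and methyl groups stand on neighbouring ring atoms. N3 and N6 carry no substituent, and no hydrogen atom is attached directly to the ring. The cyano group keeps its carbon-nitrogen triple bond as drawn. As drawn, this reaction is a 1,3-dipolar cycloaddition of an azide to an alkyne; a card of that class is counted over 56 such reactions that we have computed ourselves, each with a path that joins its two ends; all of them pair an azide with an internal alkyne or ethyne. Energies are electronic energies at ωB97M-V/def2-TZVP//B3LYP-D3(BJ)/def2-SVP in the gas phase; a barrier counts from the separated molecules. Eight of ten barriers of the card lie between 15.1 kcal/mol and 21.6 kcal/mol; the median is 20.0 kcal/mol. How far such an estimate carries, the members show: left out in turn and given the median of the others, they are missed by 2.0 kcal/mol on the mean; for 75% of them the estimate lies within two kcal/mol. Left out in its turn, this reaction is given 20.0 kcal/mol. Its calculated barrier is 19.6 kcal/mol. This barrier lies inside the span in which eight of ten of the card's barriers lie. The estimate missed by 0.4 kcal/mol, too high; that is smaller than the card's mean error of 2.0 kcal/mol. At the saddle point, for N4-C2 eight of ten of the card's reactions have 2.15 Å to 2.30 Å, the card estimates 2.23 Å, and the calculation gives 2.28 Å; for N6-C1 eight of ten of the card's reactions have 2.12 Å to 2.25 Å, the card estimates 2.16 Å, and the calculation gives 2.14 Å. By how far its bonds have changed, this is an early transition state.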